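What barrier does the step `[H]/N=[C:8](/N)[CH2:1]/[C:6](=[N:4]/[H])[NH:5]O>>[NH:4]=[C:6]=[CH2:1].[H]/N=[C:8](/N)[NH:5]O` have, and what does its transition state look like?

On seeing these structures the forecaster thought of a concerted four-centre rearrangement. N5 would leave C6 and add to C8, and C1-C8 would break in the same motion.

Look at what is drawn, so that you can follow that thought. The methylene carbon C1 is joined to two carbons, C6 and C8. Each of those carbons carries a doubly bonded nitrogen and a second nitrogen. At C8 the second nitrogen is an amino group, and at C6 it is N5, which bears a hydroxy group. On the product side N5 stands on C8, and the other fragment is a chain of N4, C6 and C1 joined by two double bonds. So C1-C8 and N5-C6 break, N5-C8 forms, and C1-C6 rises to a double bond.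

The forecaster pictured N5, C6, C1 and C8 as a small ring at the transition state. It reasoned that this array would force the migrating nitrogen to bridge two carbons with poor orbital alignment. It also thought that C1-C8 would offer no intrinsic weakness. The forecaster expected some help from the substituents. The carbon C8 should accept the lone pair of N5, and the departing fragment should develop its cumulated system as N5 leaves. Even so, the forecaster concluded that the four-centre geometry would decide the height of the barrier. It expected N5-C6 to be stretched at the transition state and N5-C8 to be partly formed. The ring-like geometry should place the transition state about midway between reactant and product, and the forecaster judged it central.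

Now let us set the numbers down one at a time. Unless something else is named, an energy here is an electronic energy at ωB97M-V/def2-TZVP on geometries from B3LYP-D3(BJ)/def2-SVP in the gas phase, and a barrier is counted from the minimum at the reactant end of the path. With that settled, the calculation gives a 78.6 kcal/mol barrier in electronic energy above the minimum at the reactant end of the path at ωB97M-V/def2-TZVP//B3LYP-D3(BJ)/def2-SVP in the gas phase. The blind forecast of 47.0 kcal/mol for the barrier in electronic energy above the minimum at the reactant end of the path at ωB97M-V/def2-TZVP//B3LYP-D3(BJ)/def2-SVP in the gas phase came out 31.6 kcal/mol too low. The same step comes with a 30.1 kcal/mol reaction energy in electronic energy between the minima at the two ends of the path at ωB97M-V/def2-TZVP//B3LYP-D3(BJ)/def2-SVP in the gas phase. The saddle point has a single imaginary frequency of 379i cm-1.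

Now the geometry, bond by bond. Take the bond that forms, where the optimised structures have N5-C8 measuring 1.41 Å at the product end of the path and N5-C8 measuring 1.59 Å at the transition state. The forecast of 1.70 Å for N5-C8 came out 0.11 Å too long, which counts as a hit. Next look at the bond that N5 gives up, where the path has N5-C6 measuring 1.39 Å at the reactant end of the path and N5-C6 measuring 1.56 Å at the transition state. The forecast of 1.95 Å for N5-C6 came out 0.39 Å too long. Then comes the carbon-carbon bond that breaks, with C1-C8 measuring 1.52 Å at the reactant end of the path and C1-C8 measuring 2.27 Å at the transition state.

Now for bond orders and charges: the charges are IAO charges and the bond orders are of Wiberg's kind, in the IAO basis, at B3LYP-D3(BJ)/def2-SVP. The saddle point shows an N5-C8 bond order of 0.73 at the transition state, an N5-C6 bond order of 0.77 and a C1-C8 bond order of 0.32. Around C6 the calculation adds a C1-C6 bond order of 1.23 and a C6-N4 bond order of 1.84. The charges are worth a look, with N5 with a charge of -0.18 e at the reactant end of the path and N5 with a charge of 0.01 e at the transition state. The methylene carbon shows C1 with a charge of -0.30 e at the reactant end of the path and C1 with a charge of -0.51 e at the transition state.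

Turn to the imaginary mode. C1-C8 makes up 78% of the stretching of the three forming and breaking bonds in the imaginary mode, N5-C8 makes up 18% of the stretching of the three forming and breaking bonds in the imaginary mode, and N5-C6 makes up 4% of the stretching of the three forming and breaking bonds in the imaginary mode. As for the sequence, along the path N5-C6 lags behind N5-C8, and along the path C1-C8 changes before N5-C6.

Finally, ask how far each bond has come. N5-C8 stands at 69% of its change in bond order at the transition state, and C1-C8 stands at 67% of its change in bond order. N5-C6 stands at 32% of its change in bond order. On average the three forming and breaking bonds stand at 56% of their change in bond order. Where on the path does the saddle point stand, then? The blind forecast that the transition state would be central holds: the transition state is central.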